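Question: how does the methyl group of `CC(O)O` pass to the nitrile carbon of `CC#N`, how high is the barrier, and where on the path does the transition state lie?

Start with the structures as drawn. In `O[CH:3]([OH:4])[CH3:7]` the carbon C3 carries two hydroxyl groups, one hydrogen and the methyl carbon C7. One of the hydroxyl oxygens is O4, and it holds the hydrogen H4. In `C[C:2]#[N:5]` the carbon C2 bears a methyl group of its own and is joined to the nitrogen N5 by a triple bond. The products are `O[CH:3]=[O:4]` and `C[C:2](=[NH:5])[CH3:7]`. Two bonds form and two break. C7-C2 forms and H4-N5 forms. C3-C7 breaks and O4-H4 breaks. C3-O4 rises to a double bond, and C2-N5 drops to a double bond. At the transition state the reacting atoms C3, C7, C2, N5, H4 and O4 make a ring of six atoms.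

What would one expect from these structures alone? The forecaster reasoned that moving a saturated carbon is costly, since the methyl group has no lone pair and no pi system to support it while it bridges two carbons. It reasoned that the hydroxyl groups on C3 and the nitrogen as taker of the proton should help somewhat, but that the carbon shift should set the cost. The barrier was therefore expected to be high. The forecaster pictured the methyl group bridging C3 and C2 in a symmetric-looking way, so that the loss of C3-C7 and the making of C7-C2 should go in step. The forecaster judged the reaction to be mildly exothermic with a high barrier, so the transition state should sit in the middle of the path. The forecaster thought that a single cyclic shift of bonds should run as one continuous stage.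

Now the path itself, from the reactant end. Two conventions are needed: energies are given in electronic energy at B3LYP-D3(BJ)/def2-SVP in the gas phase, unless something else is named, and a barrier is counted from the complex of the two partners, and bond orders are Wiberg bond orders in the IAO basis. Look at the four changing bonds at the start of the stretch: at 1% of the stretch of the path in which the bonds change the electronic energy at B3LYP-D3(BJ)/def2-SVP in the gas phase is 23.9 kcal/mol above the complex of the two partners, with C7-C2 at 2.63 Å (bond order 0.02), H4-N5 at 1.65 Å (0.13), C3-C7 at 1.65 Å (0.94), O4-H4 at 0.98 Å (0.74).

The next thing to ask is how high the top of the path stands. The calculation finds a barrier in electronic energy above the complex of the two partners at B3LYP-D3(BJ)/def2-SVP in the gas phase that comes to 67.7 kcal/mol. Single-point energies on the same geometries give a barrier in electronic energy above the complex of the two partners at ωB97M-V/def2-TZVP//B3LYP-D3(BJ)/def2-SVP in the gas phase that comes to 77.0 kcal/mol. On the height, the blind forecast of 55.0 kcal/mol for the barrier in electronic energy above the complex of the two partners at B3LYP-D3(BJ)/def2-SVP in the gas phase lies 12.7 kcal/mol under the calculated value.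

Where is that top? The transition state lies at 50% of the stretch of the path in which the bonds change. As to its position, the blind forecast that the transition state would be central holds: judged by how far the bond changes have come, the transition state is central.

Do C3-C7 and C7-C2 change as a pair? C3-C7 is half changed at 46% of the stretch of the path in which the bonds change, and C7-C2 is half changed at 56% of that stretch. The sequence: the blind forecast that the two bonds would change together along the path has the numbers leaning against it: they put the breaking of C3-C7 ahead of the making of C7-C2, though not by enough on every measure for a firm call.

The forecast that the path would run in one stage holds: the path has a single stage.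

What remains is to look at the same four bonds at the product end, where the methyl group and the hydrogen have arrived on the former nitrile: at 99% of the stretch of the path in which the bonds change the electronic energy at B3LYP-D3(BJ)/def2-SVP in the gas phase is 12.6 kcal/mol above the complex of the two partners, with C7-C2 at 1.69 Å (bond order 0.93), H4-N5 at 1.02 Å (0.85), C3-C7 at 2.53 Å (0.02), O4-H4 at 1.77 Å (0.06).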